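As drawn, each reacting molecule carries its one substituent on a terminal carbon, beside a single hydrogen. tert-Butylketene, `CC(C)(C)[CH:1]=[C:6]=O`, has a tert-butyl group and a hydrogen on C1; C1 is doubly bonded to C6, and C6 is doubly bonded to oxygen. The tert-butyl group is attached to C1 through its quaternary carbon, which bears three methyl groups. Fluoroketene, `O=[C:3]=[CH:8]F`, has the same cumulated chain with a different group: a fluorine and a hydrogen sit on C8, C8 is doubly bonded to C3, and C3 is doubly bonded to oxygen. The fluorine is bonded directly to C8. C6 and C3 carry no group apart from their oxygens, and each of these two carbons stands next to the substituted carbon of its own molecule.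

The whole change is written `CC(C)(C)[CH:1]=[C:6]=O.O=[C:3]=[CH:8]F>>CC(C)(C)[C@@H:1]1[C:6](=O)[C@@H:8](F)[C:3]1=O`. Two new bonds join the two molecules, each running from the substituted carbon of one molecule to the oxygen-bearing carbon of the other. The new bond C1-C3 forms between the carbon with the tert-butyl group and the oxygen-bearing carbon of fluoroketene, and the new bond C6-C8 forms between the oxygen-bearing carbon of tert-butylketene and the carbon with the fluorine. In the same step, C1-C6 drops to a single bond and C8-C3 drops to a single bond. Both carbon-oxygen double bonds remain as drawn.

The product, `CC(C)(C)[C@H:1]1[C:3](=O)[C@H:8](F)[C:6]1=O`, is a four-membered ring of carbon atoms with two ketone groups, and the two ketone carbons stand opposite each other across the ring. Around the ring the atoms run C1, C6, C8, C3. The tert-butyl group stays on C1 and the fluorine stays on C8, each beside its hydrogen, and these two ring carbons are drawn with defined configuration.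

A card of this reaction's class is counted over 40 reactions that we have computed ourselves, each with a path that joins its two ends; each is, as drawn, a [2+2] cycloaddition of two ketenes to a cyclobutane-1,3-dione; all of them pair two ketenes with at most one group each. A barrier counts from the separated molecules; all energies are electronic, at ωB97M-V/def2-TZVP//B3LYP-D3(BJ)/def2-SVP in the gas phase. The card's median barrier is 16.1 kcal/mol, and eight of ten of its barriers lie between 8.6 kcal/mol and 20.6 kcal/mol. How far such an estimate carries, the members show: left out in turn and given the median of the others, they are missed by 4.3 kcal/mol on the mean; for 25% of them the estimate lies within two kcal/mol. Made without this reaction, the estimate is 16.5 kcal/mol. The barrier from the calculation itself is 7.2 kcal/mol. Among the card's barriers this one lies under the lower end of the span that holds eight of ten. The estimate missed by 9.3 kcal/mol, too high; that is larger than the card's mean error of 4.3 kcal/mol. At the saddle point, for C1-C3 the card's middle eight tenths run from 1.70 Å to 1.91 Å, the card's estimate is 1.75 Å, the calculated length 1.85 Å; for C6-C8 the card's middle eight tenths run from 2.57 Å to 2.84 Å, the card's estimate is 2.70 Å, the calculated length 2.77 Å. By how far its bonds have changed, this is an early transition state.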